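`C[C:2]1=[C:8](F)[CH2:3][N:4]=[N:5][CH2:9]1>>C[C:2]([C:8](F)=[CH2:3])=[CH2:9].[N:4]#[N:5]`

`CC(C)C[C:8]1=[C:2](C)[CH2:9][N:5]=[N:4][CH2:3]1>>CC(C)C[C:8]([C:2](C)=[CH2:9])=[CH2:3].[N:4]#[N:5]`

Each of the two reactions drawn here, read from left to right, is a retro-Diels-Alder loss of dinitrogen from a 3,6-dihydropyridazine to a diene.

Same skeleton in the fluoro member and the isobutyl member: a six-membered ring with two adjacent nitrogens, one carbon-carbon double bond and two ring methylene groups. Walking round the ring in either member, C2 carries a methyl group and is double-bonded to C8; C8 is bonded to C3, C3 to N4, N4 is double-bonded to N5, N5 is bonded to C9, and C9 closes back onto C2. Two bonds break, C3-N4 and C9-N5, and no bond forms between atoms that were unconnected in the ring. The rest is a reshuffling of the drawn bonds: C3-C8 rises to a double bond, C2-C9 rises to a double bond, C8-C2 drops to a single bond, and N5-N4 is drawn as a triple bond in the product. The one change is the group on C8: a fluorine atom in the fluoro member, an isobutyl group in the isobutyl member. C8 is directly bonded to C3, a carbon whose bond to N4 breaks, and C8 is an end of neither breaking bond. The products are dinitrogen, from N4 and N5, and an open-chain diene with C3 and C9 as its terminal methylene carbons.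

The level B3LYP-D3(BJ)/def2-SVP and the gas phase apply to every barrier here; either member's barrier starts from the reactant at its lowest located minimum; which barrier is the lower is said only for gaps over 1.0 kcal/mol; both kinds of energy rest on the geometries computed at B3LYP-D3(BJ)/def2-SVP, and the harmonic frequencies are computed there too; 298.15 K and 1 atm, ideal gas, are the conditions of the free energies. In electronic energy the calculation gives 10.7 kcal/mol for the fluoro member and 12.8 kcal/mol for the isobutyl member; between the two lies a gap of 2.1 kcal/mol, the fluoro member being the lower. The fluoro member's barrier stands at 8.1 kcal/mol and the isobutyl member's at 10.7 kcal/mol in free energy, a gap of 2.6 kcal/mol with the fluoro member as the lower. The barriers move by -2.6 kcal/mol for the fluoro member and by -2.1 kcal/mol for the isobutyl member between electronic energy and free energy; the gap between the two, counted as the isobutyl member's barrier less the fluoro member's, changes from +2.1 kcal/mol to +2.6 kcal/mol, by 0.5 kcal/mol. Over 315 counted pairs, made of 253 reactions of this class, by size, the median move is 1.8 kcal/mol for a barrier and 0.4 kcal/mol for a gap, and eight gaps of ten move by 0.7 kcal/mol or less; where the gap is called in electronic energy, in 144 pairs, the order holds in free energy in 120, turns in none and is too close to call in 24; this pair is one of those counted. Should a further pair of this class come up, the gap in free energy is estimated as the gap in electronic energy, plus or minus 0.7 kcal/mol in eight cases of ten; the barriers themselves move at least twice as far: 1.8 kcal/mol in the median against 0.4 kcal/mol; none of these numbers says how accurate the harmonic treatment is. This pair's gap moves by 0.5 kcal/mol, within the allowance of 0.7 kcal/mol; the order of the two holds, with the fluoro member the lower in electronic energy as in free energy.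

How often such an estimate holds was counted on some computed cases of the class; for further cases it may hold less often.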